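`CC(=O)[C:10]1=[C:6](Cl)[C:2](=[O:5])[C:7](=[O:9])[O:4]1`

O4-C7 and C7-C2 are the two bonds that have to break in `CC(=O)[C:10]1=[C:6](Cl)[C:2](=[O:5])[C:7](=[O:9])[O:4]1>>CC(=O)[C:10]([C:6](Cl)=[C:2]=[O:5])=[O:4].[C-:7]#[O+:9]`, and no new pair of atoms is joined. As drawn, from left to right, this step is a loss of carbon monoxide from a furan-2,3-dione to an alpha-oxoketene. The reactant is a five-membered ring of four carbons and one oxygen. The ring oxygen O4 is joined to C10 and to C7. C10 carries an acetyl group and has a double bond to C6, and C6 carries the chlorine. C2 is a ketone carbon with O5 on it, joined to C6 on one side and to C7 on the other. C7 is a carbonyl carbon with O9 on it, and it closes the ring at O4. Both bonds that break end at C7, so that carbon leaves the ring with O9 as carbon monoxide, drawn with a triple bond, a formal minus on C7 and a formal plus on O9. One molecule gives two. In the open chain, O4-C10 rises to a double bond, making C10 a ketone carbon beside the acetyl group; C6-C10 drops to a single bond; and C2-C6 rises to a double bond, leaving C2 as a ketene carbon that bears C6 and O5. The two barriers told here count from the reactant at its lowest located minimum; in this class one molecule passes through the saddle point; all at B3LYP-D3(BJ)/def2-SVP, geometries and harmonic frequencies too, as an ideal gas at 298.15 K and 1 atm. To reach a free energy of activation the electronic barrier is corrected for zero-point energy, for thermal enthalpy and, through minus the temperature times its change, for entropy. The electronic barrier of this step, 31.5 kcal/mol, becomes 27.0 kcal/mol in free energy: the correction amounts to -4.5 kcal/mol. In the 337 steps counted for this class the median correction is -4.1 kcal/mol, four in five from -4.5 kcal/mol to -3.2 kcal/mol; this step's correction lies at the lower end of that range. Taking 4.1 kcal/mol off the electronic barrier of each of these steps gave the one in free energy to within 0.9 kcal/mol in at least four cases in five: the margin to keep. Checked on this step itself: 27.4 kcal/mol from the rule, 27.0 kcal/mol from the calculation, a distance of 0.4 kcal/mol, inside the margin.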